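`CC(=O)[N-:5][N+:6](C)=[CH2:1].N#C[CH:4]=[CH2:7]>>CC(=O)[N:5]1[N:6](C)[CH2:1][CH2:7][C@@H:4]1C#N`

`CC(=O)[N-:5][N+:6](C)=[CH2:1].C[CH:4]=[CH2:7]>>CC(=O)[N:5]1[N:6](C)[CH2:1][CH2:7][C@H:4]1C`

The two reactions shown share their class: either one, taken from left to right as drawn, is a 1,3-dipolar cycloaddition of an azomethine imine to an alkene.

A single group separates the two structures: the cyano member carries a cyano group on C4 of the alkene, and the methyl member carries a methyl group there. The left-hand side of each reaction holds two separate molecules. One is the azomethine imine, the same in both members: N6 bears a methyl group and a formal positive charge and is doubly bonded to the methylene carbon C1, and N5 bears an acetyl group and a formal negative charge. The other is the alkene, in which C4 is doubly bonded to the terminal carbon C7. The right-hand side of each reaction holds one molecule, a saturated five-membered ring built from N5, N6, C1, C7 and C4, with no formal charges. Two bonds are new on that side: C1-C7 and N5-C4. The C1-N6 double bond drops to a single bond, and the C7-C4 double bond drops to a single bond. The changed group sits directly on C4, an atom whose bonds change, on both sides; in the ring, that carbon is bonded to N5 and C7.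

Both reaction energies are defined alike: the difference between the separate, relaxed molecules of the two sides, with the left-hand side subtracted; the same structures, optimised at B3LYP-D3(BJ)/def2-SVP, are used for both kinds of energy, and the harmonic frequencies come from that level; the reaction energies compared come from the single level B3LYP-D3(BJ)/def2-SVP, for the gas phase; reaction energies are ranked with their signs, the more negative being the lower, and not ranked at 1.0 kcal/mol or less apart; free energy is meant at 298.15 K, with each molecule as an ideal gas at 1 atm; where two molecules become one, the free motion of two is traded for vibration in one, and the entropy so lost puts the reaction energy in free energy above the electronic one.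

The reaction energies in electronic energy are -42.1 kcal/mol (the cyano member) and -49.0 kcal/mol (the methyl member); the difference comes to 6.9 kcal/mol, and the lower value belongs to the methyl member.

In free energy the cyano member shows a reaction energy of -23.9 kcal/mol, the methyl member one of -30.3 kcal/mol: a difference of 6.4 kcal/mol, and the methyl member lies lower.

The difference, the methyl member's reaction energy less the cyano member's, is what a formal exchange would cost or give: the methyl member's reaction forwards together with the cyano member's backwards.

The step from electronic energy to free energy changes the reaction energy of the cyano member by +18.2 kcal/mol and that of the methyl member by +18.7 kcal/mol; the difference reads -6.9 kcal/mol in electronic energy and -6.4 kcal/mol in free energy and so changes by 0.5 kcal/mol.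

From 146 reactions of this class 113 pairs were formed and counted: signs aside, the median is 18.5 kcal/mol for a reaction energy's shift and 0.6 kcal/mol for a difference's change, and 1.0 kcal/mol bounds the change in eight pairs out of ten; of 82 pairs with a lower member in electronic energy, that member is still the lower in free energy in 72, the other one in none, and the call is too close in 10; this pair was itself counted.

If a further pair from the class is to be judged, take the difference as it stands in electronic energy and use that value in free energy: eight pairs out of ten stay within 1.0 kcal/mol; the ranking is kept in 72 of 82 ranked pairs; for a single reaction energy the median shift is 18.5 kcal/mol, two times the difference's 0.6 kcal/mol or more; the accuracy of the harmonic treatment is not what these counts test.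

This pair: a change of 0.5 kcal/mol in the difference, within the 1.0 kcal/mol that covers eight pairs in ten; the methyl member stays the lower member, in electronic energy and in free energy.

How often such an estimate holds was counted on some computed cases of the class; for further cases it may hold less often.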